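The path starts at the reactant end, with every bond still as drawn on the left of this scheme: `O=[C:7]1[CH2:1][C@:3](c2ccccc2)(C2CCC2)[O:2]1>>O=[C:7]=[CH2:1].c1ccc([C:3](C2CCC2)=[O:2])cc1`.

The step drawn here, read from left to right, is a [2+2] cycloreversion of a beta-lactone to a ketene and a carbonyl compound.

What is the molecule at this end? It is `O=[C:7]1[CH2:1][C@:3](c2ccccc2)(C2CCC2)[O:2]1`, a four-membered ring built from four labelled atoms. Going round the ring, C7 is bonded to C1, C1 to C3, C3 to O2, and O2 back to C7. C7 is the carbonyl carbon of the lactone, and its carbonyl oxygen stands outside the ring and carries no label. O2 is the ring oxygen, bonded to two carbons.

What does each reacting atom bear? C1 is a methylene carbon with two hydrogens, and it stands between C7 and C3. C7 bears the carbonyl oxygen and nothing else beyond its two ring neighbours. C3 is the substituted corner of the ring: it bears a phenyl group and a cyclobutyl group, and with these and its ring neighbours C1 and O2 it has four different neighbours and is a stereocentre. O2 bears no group.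

Which bonds break? Two ring bonds break, C1-C3 and O2-C7, and these two lie opposite each other in the ring.

What becomes of the other two ring bonds? C1-C7 rises to a double bond, and C3-O2 rises to a double bond. The four ring atoms part as two pairs, C1 with C7 and C3 with O2.

What stands on the right of the scheme? One product is `[CH2:1]=[C:7]=O`, the ketene: C7 holds the carbonyl oxygen and a double bond to C1, and C1 is a methylene end with its two hydrogens. The other product is `[O:2]=[C:3](c1ccccc1)C1CCC1`, a ketone in which C3 carries O2 as its carbonyl oxygen. The phenyl and cyclobutyl groups stay on C3, which has three neighbours here and is a stereocentre no longer. The cyclobutyl ring and the phenyl ring are drawn unchanged on both sides.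

At B3LYP-D3(BJ)/def2-SVP in the gas phase: electronic energies, counted from the minimum at the reactant end of the path; a bond's progress is the share made of its change in Wiberg bond order between the path's two ends.

This step's barrier is 46.5 kcal/mol and its reaction energy +20.3 kcal/mol.

The saddle point has C1-C3 at 2.44 Å (bond order 0.27) and O2-C7 at 1.59 Å (bond order 0.64).

The 143 steps of its class, computed alike, have a median of 62% for how far the two breaking bonds have come at the saddle point, and eight of ten lie between 55% and 68%; here it is 56% on the mean: this step lies at the lower edge of that span, within a point of its end.

Halved at the median of their reaction energies, +25.4 kcal/mol, these steps show a median of 57% at the saddle points of the less uphill half and of 65% in the other half: in this class the bonds have come less far at the saddle points of the less uphill steps; this step is of the less uphill half.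

Three classes computed alike, in the order of their median reaction energies, each with that median and with the median of how far the bonds have come at its saddle points: 65 steps of the kind a loss of carbon dioxide from a dioxazolone to an isocyanate (the Lossen type): -46.0 kcal/mol, 45%; 68 steps of the kind a [2+2] cycloaddition of two ketenes to a cyclobutane-1,3-dione: -27.8 kcal/mol, 39%; this step's own class, 143 steps: +25.4 kcal/mol, 62%.

A next step of this step's class has 7 points to allow for around the class's median: eight of ten or more of its steps keep within that; less far the less uphill that next step is. B3LYP-D3(BJ)/def2-SVP puts this step's barrier too low: on the same geometries ωB97M-V/def2-TZVP gives 53.9 kcal/mol.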